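`Clc1ccccc1[C:4]#[N+:2][O-:5].C[C:9]#[CH:3]>>C[c:9]1[o:5][n:2][c:4](-c2ccccc2Cl)[cH:3]1`

`Clc1ccccc1[C:4]#[N+:2][O-:5].FC(F)(F)[C:9]#[CH:3]>>FC(F)(F)[c:9]1[o:5][n:2][c:4](-c2ccccc2Cl)[cH:3]1`

The pair shown is made of two reactions of a single class: each time, from left to right as drawn, a 1,3-dipolar cycloaddition of a nitrile oxide to an alkyne.

The methyl member and the trifluoromethyl member have one and the same nitrile oxide on the left-hand side: an ortho-chlorophenyl ring carrying the chain C4, N2, O5. Its C4-N2 bond is drawn triple, with a plus charge on N2 and a minus charge on O5. Beside it stands the alkyne, whose triple bond C3-C9 joins C3, a terminal carbon with one hydrogen, to C9. On the right-hand side of each reaction stands a single molecule with a five-membered ring. Going round that ring, C9 is bonded to O5, O5 to N2, N2 to C4, C4 to C3, and C3 back to C9. Two bonds are new on this side: C4-C3 forms and O5-C9 forms. Both triple bonds are gone, with C4-N2 and C3-C9 now drawn as bonds of the ring, and the plus and minus charges on N2 and O5 are gone as well. The one group that changes is the group on C9: a methyl group in the methyl member, a trifluoromethyl group in the trifluoromethyl member. On the left-hand side it sits directly on C9, an atom of the alkyne triple bond. On the right-hand side it sits on that same atom, now the ring carbon bonded to O5 and C3, so on each side it stands directly on an atom whose bonds change.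

Which member has the lower, that is the more negative, reaction energy is said only for differences above 1.0 kcal/mol; what is compared throughout is the electronic reaction energy in the gas phase; the four numbers rest on the structures optimised at B3LYP-D3(BJ)/def2-SVP; either member's reaction energy is a difference between the separate, relaxed molecules of the two sides: right-hand side less left-hand side.

At M06-2X/def2-TZVP, -79.6 kcal/mol is computed as the reaction energy of the methyl member, -81.2 kcal/mol as that of the trifluoromethyl member; the difference comes to 1.6 kcal/mol, and the lower value belongs to the trifluoromethyl member.

For the reaction energy at ωB97M-V/def2-TZVP the calculation returns -84.5 kcal/mol for the methyl member and -85.8 kcal/mol for the trifluoromethyl member: the trifluoromethyl member is lower in reaction energy by 1.3 kcal/mol.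

The difference, the trifluoromethyl member's reaction energy less the methyl member's, is itself a reaction energy: that of a formal exchange, the trifluoromethyl member's reaction run forwards and the methyl member's run backwards.

The methyl member's reaction energy shifts by -4.9 kcal/mol between M06-2X/def2-TZVP and ωB97M-V/def2-TZVP; the trifluoromethyl member's shifts by -4.6 kcal/mol; with its sign, the difference is -1.6 kcal/mol before and -1.3 kcal/mol after the change, 0.3 kcal/mol apart.

For 245 counted pairs from 172 reactions of the class, a pair's difference changes by a median of 0.2 kcal/mol, against 4.9 kcal/mol for a reaction energy alone, both as sizes; in eight pairs out of ten the change is 0.6 kcal/mol or less; ranking is possible at M06-2X/def2-TZVP for 154 pairs: at ωB97M-V/def2-TZVP the ranking comes out the same in 141, opposite in none, too close to call in 13; this pair was itself counted for the class.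

If a further pair from the class is to be judged, estimate the difference at ωB97M-V/def2-TZVP by the one at M06-2X/def2-TZVP; eight times out of ten the two lie within 0.6 kcal/mol; in 141 of the 154 ranked pairs the lower member stays the same; single reaction energies are shifted at least twice as much, 4.9 kcal/mol against 0.2 kcal/mol in the median; what is measured is the change of level, not the error of either level.

This pair's own difference changes by 0.3 kcal/mol between the two settings, within the rule's 0.6 kcal/mol; and the trifluoromethyl member keeps the lower reaction energy from M06-2X/def2-TZVP to ωB97M-V/def2-TZVP.

How often such an estimate holds was counted on some computed cases of the class; for further cases it may hold less often.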